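How high is the barrier when one of these two molecules passes hydrogens to the other, and how much does that number depend on the level of theory?

Let us take it slowly and begin with the drawings. The first molecule is `[CH2:1]=[CH2:9]`: C1 and C9 are two methylene ends joined by a double bond, and they carry only hydrogens. The second is `[H]/N=C/[NH:4][NH2:3]`. Its end nitrogen, N3, carries two hydrogens, one of them H3. Its neighbour, N4, carries H4 and is also bonded to a carbon, and that carbon has a double bond to a nitrogen with a hydrogen of its own.

Now compare the two sides of the reaction, which ends in `[CH3:9][CH3:1]` and `[H]/N=C/[N:4]=[N:3]/[H]`. C9-H3 and C1-H4 form, H3-N3 and H4-N4 break, N4-N3 rises to a double bond and C9-C1 drops to a single bond, all in the same step. At the saddle point, the reacting atoms form a ring of six atoms. That saddle point and the minima on both sides were optimised at B3LYP-D3(BJ)/def2-SVP in the gas phase. Every other level here is a single point on those geometries.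

This leaves two open questions. How high is the saddle point at each level? And how far does each of those values lie from the value at the geometry's own level?

For energies we need a convention: unless something else is named, an energy here is an electronic energy at B3LYP-D3(BJ)/def2-SVP in the gas phase, and a barrier is counted from the separated molecules. We start at the level of the geometry, where the calculation gives a barrier of 35.9 kcal/mol in electronic energy above the separated molecules at B3LYP-D3(BJ)/def2-SVP in the gas phase. The first single point yields a barrier of 40.0 kcal/mol in electronic energy above the separated molecules at B3LYP/def2-SVP//B3LYP-D3(BJ)/def2-SVP in the gas phase. The second single point comes out with a barrier of 46.2 kcal/mol in electronic energy above the separated molecules at M06-2X/def2-TZVP//B3LYP-D3(BJ)/def2-SVP in the gas phase. The third single point gives the saddle point a barrier of 46.6 kcal/mol in electronic energy above the separated molecules at ωB97M-V/def2-TZVP//B3LYP-D3(BJ)/def2-SVP in the gas phase.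

Now the reaction energies, taken in the same order. At the level of the geometry, the two sides are separated by a 3.2 kcal/mol reaction energy in electronic energy between the separate, relaxed molecules of the two sides at B3LYP-D3(BJ)/def2-SVP in the gas phase. The first single point has a 2.6 kcal/mol reaction energy in electronic energy between the separate, relaxed molecules of the two sides at B3LYP/def2-SVP//B3LYP-D3(BJ)/def2-SVP in the gas phase. For the second, the value is a 4.9 kcal/mol reaction energy in electronic energy between the separate, relaxed molecules of the two sides at M06-2X/def2-TZVP//B3LYP-D3(BJ)/def2-SVP in the gas phase. The third single point has a 3.2 kcal/mol reaction energy in electronic energy between the separate, relaxed molecules of the two sides at ωB97M-V/def2-TZVP//B3LYP-D3(BJ)/def2-SVP in the gas phase.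

That brings us back to your second question, and we keep the same order of levels for the barrier. Beginning with the first single point, in electronic energy in the gas phase, the change from B3LYP-D3(BJ)/def2-SVP to B3LYP/def2-SVP//B3LYP-D3(BJ)/def2-SVP raises the barrier, counted from the separated molecules, by 4.0 kcal/mol. For the second single point, in electronic energy in the gas phase, the change from B3LYP-D3(BJ)/def2-SVP to M06-2X/def2-TZVP//B3LYP-D3(BJ)/def2-SVP raises the barrier, counted from the separated molecules, by 10.3 kcal/mol. And for the third, in electronic energy in the gas phase, the change from B3LYP-D3(BJ)/def2-SVP to ωB97M-V/def2-TZVP//B3LYP-D3(BJ)/def2-SVP raises the barrier, counted from the separated molecules, by 10.7 kcal/mol.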